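As drawn, `FC(F)(F)[C@H:4]([CH:9]=[CH2:5])[CH2:3][C:8](C(F)(F)F)=[CH2:1]>>FC(F)(F)/[CH:4]=[CH:9]/[CH2:5][CH2:1][C:8](C(F)(F)F)=[CH2:3]` places one trifluoromethyl group on C4, which also carries a hydrogen, C3 and C9. The second trifluoromethyl group stands on C8, which is joined to C3 and doubly bonded to the methylene end C1. C9 is doubly bonded to the other methylene end, C5, and C3 is the methylene link between C4 and C8. Reading the two sides against each other, C5-C1 forms and C4-C3 breaks. C9-C4 rises to a double bond and C3-C8 rises to a double bond, while C5-C9 drops to a single bond and C8-C1 drops to a single bond. The step drawn here, read from left to right, is a Cope rearrangement.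

The saddle point and the minima on both sides were optimised at B3LYP-D3(BJ)/def2-SVP in gas phase. At that saddle point the reacting atoms form a ring of six atoms, in a boat shape. Every other level discussed here is a single point on those optimised geometries. Two questions are open for this case. How high is the barrier at each level, and what reaction energy goes with it?

For what follows, unless the sentence names something else, read every energy as electronic energy at B3LYP-D3(BJ)/def2-SVP in the gas phase and every barrier as measured from the reactant at its lowest located minimum. For the passage from `C=C[C@H](CC(=C)C(F)(F)F)C(F)(F)F` to `C=C(CC/C=C/C(F)(F)F)C(F)(F)F`, the calculation finds a barrier that comes to 38.3 kcal/mol above the reactant at its lowest located minimum, in electronic energy at B3LYP-D3(BJ)/def2-SVP in the gas phase. The two ends of the step are separated by a reaction energy that comes to 0.2 kcal/mol between the reactant and the product, each at its lowest located minimum, in electronic energy at B3LYP-D3(BJ)/def2-SVP in the gas phase.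

The next functional to consider is M06-2X, taken with its own basis set as M06-2X/def2-TZVP. The single point on the saddle point and the minima yields a barrier that comes to 43.1 kcal/mol above the reactant at its lowest located minimum, in electronic energy at M06-2X/def2-TZVP//B3LYP-D3(BJ)/def2-SVP in the gas phase. For the two ends of the step, the same treatment yields a reaction energy that comes to 0.2 kcal/mol between the reactant and the product, each at its lowest located minimum, in electronic energy at M06-2X/def2-TZVP//B3LYP-D3(BJ)/def2-SVP in the gas phase. The shift is stated directly: set against B3LYP-D3(BJ)/def2-SVP, M06-2X/def2-TZVP//B3LYP-D3(BJ)/def2-SVP raises the barrier, counted from the reactant at its lowest located minimum, by 4.8 kcal/mol; both barriers are in electronic energy in the gas phase.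

What remains is ωB97X-D/6-311+G(d,p), which brings in a third functional and a third basis set. On the same structures, the calculation arrives at a barrier that comes to 45.0 kcal/mol above the reactant at its lowest located minimum, in electronic energy at ωB97X-D/6-311+G(d,p)//B3LYP-D3(BJ)/def2-SVP in the gas phase. Between the reactant and the product stands a reaction energy that comes to -0.4 kcal/mol between the reactant and the product, each at its lowest located minimum, in electronic energy at ωB97X-D/6-311+G(d,p)//B3LYP-D3(BJ)/def2-SVP in the gas phase. Against the level of the optimisation, the account closes as follows for this saddle point: set against B3LYP-D3(BJ)/def2-SVP, ωB97X-D/6-311+G(d,p)//B3LYP-D3(BJ)/def2-SVP raises the barrier, counted from the reactant at its lowest located minimum, by 6.7 kcal/mol; both barriers are in electronic energy in the gas phase.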